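A: Here is the step as drawn: `Fc1c(c(F)c(F)c(F)c1NC(N(C[CH:6]=[CH2:7])c1[c:9]cccc1S(N)(=O)=O)=O)F>>Fc1c(c(F)c(c(F)c1F)F)NC(=O)N1C[CH:6][CH2:7][c:9]2cccc(S(N)(=O)=O)c12`. C9 is the radical carbon of the benzene ring. The ring carbon beside it bears the nitrogen, and the next ring carbon along carries the sulfonamide group. That nitrogen holds the allyl group, whose alkene carbons are C6 and C7, and a urea group that carries a pentafluorophenyl ring.

B: Which bonds change?

A: C7-C9 forms, and C7-C6 becomes single. The radical sits on C9 in the reactant and on C6 in the product.

A: The drawing shows an attack of an aryl radical on an allyl group that closes a six-membered ring.

B: What would one expect from these structures alone?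

A: The forecaster reasoned that the very reactive aryl radical would help the addition. The forecaster judged the tether short and expected it to add to the barrier. It also expected that bringing the allyl arm toward C9 would require rotation about the nitrogen-aryl bond. The forecaster expected an early transition state, with the forming C7-C9 bond remaining long.

B: And the transition state itself?

A: The computed structure shows C7-C9 at 2.33 Å at the saddle and C7-C6 measuring 1.35 Å in the transition state. The forecast of 2.25 Å for C7-C9 is 0.08 Å shorter than the calculated value.

B: What do the two sides of the reaction show for these bonds?

A: The calculation yields C7-C6 measuring 1.32 Å in the path's first minimum, and then C7-C9 measuring 1.51 Å at the path's product end with C7-C6 at 1.49 Å at the end of the path.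

B: What is the barrier?

A: Behind energies and geometries stands OrbMol v2, a neural network potential. Barriers start from the path's first minimum, in gas-phase electronic energy. For this closure the computation shows a barrier that comes to 3.1 kcal/mol. The blind guess of 9.0 kcal/mol for the barrier lies 5.9 kcal/mol over the calculated value. The path was traced from one initial conformer.

B: And the energy of the product?

A: This closure comes with a reaction energy that comes to -40.9 kcal/mol from one end of the path to the other. The potential mimics ωB97M-V/def2-TZVPD.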